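`C/[CH:8]=[CH:1]/[CH:2]=[CH:6]/N`

Seeing an open chain with two double bonds, a methyl group on C8 and an amino group on C6, the forecaster thought of a ring closure in which the two chain ends turn toward each other. The structures themselves say what must happen. The starting material is `C/[CH:8]=[CH:1]/[CH:2]=[CH:6]/N` and the product is `C[CH:8]1[CH:1]=[CH:2][CH:6]1N`. C6-C8 forms, and the result is a ring of four carbon atoms. C6-C2 drops to a single bond, C2-C1 rises to a double bond, and C1-C8 drops to a single bond.

What did the forecaster need in order to name a barrier? The forecaster reasoned that a small ring would be bought at the cost of a conjugated chain, and that the amino group would give up its conjugation as C6 changes shape. The forecaster concluded that the closure should cost energy overall. It reasoned that the barrier to closure should equal the barrier of the reverse opening plus that cost. The forecaster thought that the amino group and the methyl group would each soften the barrier somewhat. On the position of the saddle point, the forecaster argued that a step costing energy should have a transition state of product-like look. It expected the two chain ends to be close by then, though still apart from a finished single bond.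

How close are the ends at the saddle point? The calculation gives a C6-C8 distance of 2.14 Å at the transition state, and the closed ring holds a C6-C8 distance of 1.59 Å at the product end of the path. Is this a true saddle point of a simple path? The calculation gives a single imaginary frequency of 459i cm-1, and the path has a single stage.

How far have the bonds changed there? A convention is needed for that: the charges are IAO charges and the bond orders are of Wiberg's kind, in the IAO basis, at B3LYP-D3(BJ)/def2-SVP. The calculation gives C6-C8 with a bond order of 0.52 at the transition state, and C6-C8 has covered 52% of the way to its product bond order. The three bonds of the old chain come out as C6-C2 with a bond order of 1.23, C2-C1 with a bond order of 1.64 and C1-C8 with a bond order of 1.29. Does charge move between the ends? On the amino-bearing carbon the calculation gives a charge of -0.01 e on C6 at the reactant end of the path and a charge of 0.00 e on C6 at the transition state. On the methyl-bearing carbon it gives a charge of -0.15 e on C8 at the reactant end of the path and a charge of -0.18 e on C8 at the transition state.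

How high is the climb, and what does the ring cost? A second convention comes in here: unless something else is named, an energy here is an electronic energy at ωB97M-V/def2-TZVP on geometries from B3LYP-D3(BJ)/def2-SVP in the gas phase, and a barrier is counted from the minimum at the reactant end of the path. The calculation gives a barrier of 37.2 kcal/mol in electronic energy above the minimum at the reactant end of the path at ωB97M-V/def2-TZVP//B3LYP-D3(BJ)/def2-SVP in the gas phase. For the whole step it gives a reaction energy of 12.2 kcal/mol in electronic energy between the minima at the two ends of the path at ωB97M-V/def2-TZVP//B3LYP-D3(BJ)/def2-SVP in the gas phase.

Now the guesses, one at a time. On the distance: the blind forecast of 2.15 Å for C6-C8 at the transition state came out 0.01 Å too long, which counts as a hit. On the height: the blind forecast of 41.0 kcal/mol for the barrier in electronic energy above the minimum at the reactant end of the path at ωB97M-V/def2-TZVP//B3LYP-D3(BJ)/def2-SVP in the gas phase came out 3.8 kcal/mol too high. On the place of the saddle point along the path: the blind forecast that the transition state would be late does not hold: the transition state is central.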